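`Cl[C:7]#[N+:1][N-:3]c1ccccc1.FC(F)(F)C[C:2]#[CH:6]`

I need two new bonds, C7-C2 and N3-C6, in this reaction: `Cl[C:7]#[N+:1][N-:3]c1ccccc1.FC(F)(F)C[C:2]#[CH:6]>>FC(F)(F)C[c:2]1[c:7](Cl)[n:1][n:3](-c2ccccc2)[cH:6]1`. Nothing has to break outright. Every link drawn on the left is still a link on the right. C7-N1 is drawn as a triple bond on the left, and so is C2-C6. On the right both stand in a ring.

As drawn, from left to right, this step is a 1,3-dipolar cycloaddition of a nitrile imine to an alkyne.

I read the partners next. In the one partner, C7 carries the chlorine and is triply bound to N1. N1 has the formal plus charge. N3 has the formal minus charge and carries the phenyl group. That gives me a chain of three atoms, with C7 and N3 as its ends. In the other partner, C2 and C6 are the two alkyne carbons. C6 carries a hydrogen. C2 carries a methylene that leads on to the trifluoromethyl group.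

Now the connections. The chain end C7 goes to C2. The chain end N3 goes to C6. I count the ring as drawn: C2, C7, N1, N3, C6. That is five atoms. In the drawn product the chlorine stays on C7, the phenyl group stays on N3, and the hydrogen stays on C6. The side chain stays on C2.

That settles the structures. I fix my terms before any number: unless something else is named, an energy here is an electronic energy at B3LYP-D3(BJ)/def2-SVP in the gas phase, and a barrier is counted from the complex of the two partners. Also, bond orders are Wiberg bond orders in the IAO basis and charges are IAO charges.

Now the path itself. What are the gaps C7-C2 and N3-C6 on the climb, and what is the energy there? 3% into the stretch of the path in which the bonds change, the electronic energy at B3LYP-D3(BJ)/def2-SVP in the gas phase stands at 6.7 kcal/mol above the complex of the two partners; C7-C2 is 2.62 Å long (bond order 0.07), N3-C6 is 2.65 Å long (0.07).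

Where does the transition state lie? 22% of the stretch of the path in which the bonds change lies before the transition state. How far have the forming bonds come at that saddle point? At the transition state the two forming bonds stand, on average, at 13% of their change in bond order; under 40% counts as early and over 60% as late, so it is early; the per cent of the stretch measures something else, the place on the way.

How high is the barrier? The climb comes out as a barrier above the complex of the two partners, in electronic energy at B3LYP-D3(BJ)/def2-SVP in the gas phase that comes to 7.8 kcal/mol. Beside it stands a barrier above the complex of the two partners, in electronic energy at ωB97M-V/def2-TZVP//B3LYP-D3(BJ)/def2-SVP in the gas phase that comes to 10.2 kcal/mol.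

The path has a single stage.

What do C7-C2 and N3-C6 look like past the transition state? 50% into the stretch of the path in which the bonds change, the electronic energy at B3LYP-D3(BJ)/def2-SVP in the gas phase stands at 3.7 kcal/mol below the complex of the two partners; C7-C2 is 1.96 Å long (bond order 0.63), N3-C6 is 2.16 Å long (0.51). At 50% of that stretch the path is not yet at its end: the energy there lies 105.4 kcal/mol above the minimum at the product end of the path. The calculation finds a reaction energy of -109.1 kcal/mol between the minima at the two ends of the path, in electronic energy at B3LYP-D3(BJ)/def2-SVP in the gas phase.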